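In the step `O=C1CCC[C:4](Cl)=[CH:7]1.C[C:1](=[O:9])[O:10][OH:8]>>O=C1CCC[C@:4]2(Cl)[C@H:7]1[O:8]2.C[C:1]([OH:9])=[O:10]`, the groups at the reacting atoms can be read straight from the drawing: chlorine sits on C4, one hydrogen sits on C7, a ring carbonyl group stands next to C7, and on the other molecule H8 sits on O8, whose neighbour O10 is bonded to the carbon C1. The step drawn here, read from left to right, is an epoxidation of an alkene by a peracid (the Prilezhaev reaction).

The alkene is `O=C1[CH:7]=[C:4](Cl)CCC1`, a six-membered carbon ring with one carbon-carbon double bond, C7-C4, and one ketone group. Three methylene groups link C4 to the carbonyl carbon, and C7 stands between C4 and that carbonyl carbon. The peracid is `C[C:1](=[O:9])[O:10][OH:8]`, peracetic acid. Its C1 bears a methyl group, a double bond to O9 and a single bond to O10, and O10 continues through O8 to H8.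

O8 is the oxygen atom that passes to the alkene. C7-O8 forms and C4-O8 forms. O8-O10 breaks and O8-H8 breaks, while H8-O9 forms on the oxygen that was doubly bonded to C1. Three bonds therefore form and two break. Three further bonds change without forming or breaking: C7-C4 drops to a single bond, C1-O9 drops to a single bond, and O10-C1 rises to a double bond. The carbon-chlorine bond, the ring ketone group and the methyl group on C1 are untouched in this step.

New in `O=C1CCC[C@@:4]2(Cl)[O:8][C@@H:7]12` is a three-membered ring of C4, C7 and O8, fused to the six-membered carbon ring; C4 now bears chlorine and O8, and C7 bears hydrogen and O8. The second product, `CC(=O)O`, is acetic acid.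

B3LYP-D3(BJ)/def2-SVP for energies, geometries and harmonic frequencies alike, ideal gases at 298.15 K and 1 atm each; in this class two molecules meet at the saddle point, and barriers count from the separated molecules. The Gibbs free energy of activation is the electronic barrier plus the changes in zero-point energy and thermal enthalpy, plus the entropy term, which is minus the temperature times the change in entropy. In electronic energy 16.0 kcal/mol, in free energy 26.5 kcal/mol: this reaction's correction comes to +10.5 kcal/mol. Two molecules become one unit at the saddle point, so free motion turns into vibration: the entropy term alone comes to +11.4 kcal/mol. Over 177 counted reactions of the class: a median of +10.8 kcal/mol, +10.2 kcal/mol to +11.8 kcal/mol for four in five; here it lies inside that range. A margin of 1.0 kcal/mol around the electronic barrier plus 10.8 kcal/mol took in at least four in five of these reactions: keep it for a further reaction. Here: 26.8 kcal/mol by the sum, 26.5 kcal/mol by the calculation: 0.3 kcal/mol apart, inside the margin.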